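`COC(=O)[C@@:3]12[C@H](OC)[C@H](C)[C@@H:5]([CH:1]=[CH:8]1)[O:9][C:6]2=O`

Start with what the drawing shows, as you would at the bench. C3 is a quaternary carbon. It carries the ester group, the lactone carbonyl carbon C6, the alkene carbon C8 and a ring carbon bearing a methoxy group. C5 carries the lactone oxygen O9, the alkene carbon C1 and a ring carbon bearing a methyl group. The step as drawn is `COC(=O)[C@@:3]12[C@H](OC)[C@H](C)[C@@H:5]([CH:1]=[CH:8]1)[O:9][C:6]2=O>>COC(=O)[C:3]1=[CH:8][CH:1]=[CH:5][C@@H](C)[C@H]1OC.O=[C:6]=[O:9]`.

The step drawn here, read from left to right, is a retro-Diels-Alder loss of carbon dioxide from the bicyclic adduct of a 2-pyrone and an alkene.

Two bonds break: C3-C6 and C5-O9. C6 leaves with O9 as carbon dioxide. C3-C8, C1-C5 and C6-O9 each rise to a double bond, and C8-C1 drops to a single bond. What remains is a six-membered ring bearing the ester group.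

The forecaster reasoned that both bonds would let go in one event. It expected a single transition state and no intermediate on the path. The forecaster argued that electron density building at C3 would spread onto the ester carbonyl and into the forming diene, so C3-C6 should stretch first. The forecaster judged that partial positive character at C5 would be less favourable, so C5-O9 should stretch next. The forecaster reasoned that the barrier should be set by the two strong bonds that would have to break. It expected the transition state to lie midway along the path.

Now for the path itself. What follows is electronic energy at B3LYP-D3(BJ)/def2-SVP in the gas phase wherever nothing else is named, with each barrier counted from the minimum at the reactant end of the path. The bond orders are of Wiberg's kind, in the IAO basis. The bonds to watch on the climb are C3-C6 and C5-O9.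

23% into the stretch of the path in which the bonds change, the electronic energy at B3LYP-D3(BJ)/def2-SVP in the gas phase stands at 18.5 kcal/mol above the minimum at the reactant end of the path; C3-C6 is 1.64 Å long (bond order 0.80), C5-O9 is 1.83 Å long (0.66).

Where does the transition state lie? The transition state comes at 50% of the stretch of the path in which the bonds change. The blind forecast that the transition state would be central holds: the two breaking bonds have made 54% of their change in bond order at the transition state, on average: by that measure (under 40% early, over 60% late) it is central; where it lies on the way, in per cent of the stretch, is another measure.

How high is that saddle point? The calculation gives a barrier of 35.4 kcal/mol in electronic energy above the minimum at the reactant end of the path at ωB97M-V/def2-TZVP//B3LYP-D3(BJ)/def2-SVP in the gas phase. Beside it stands a barrier of 28.3 kcal/mol in electronic energy above the minimum at the reactant end of the path at B3LYP-D3(BJ)/def2-SVP in the gas phase. The blind forecast of 33.0 kcal/mol for the barrier in electronic energy above the minimum at the reactant end of the path at B3LYP-D3(BJ)/def2-SVP in the gas phase came out 4.7 kcal/mol too high.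

Do C3-C6 and C5-O9 change together or one after the other? C3-C6 reaches half of its change at 54% of the stretch of the path in which the bonds change, and C5-O9 reaches half of its change at 41% of that stretch. As for the sequence of the two bonds, the blind forecast that C3-C6 would change before C5-O9 along the path has the numbers leaning against it: they put C5-O9 ahead, though not by enough on every measure for a firm call. The forecast that the path would run in one stage holds: the path has a single stage.

Past the saddle point, C3-C6 and C5-O9 are again the bonds to read. 98% into the stretch of the path in which the bonds change, the electronic energy at B3LYP-D3(BJ)/def2-SVP in the gas phase stands at 6.2 kcal/mol above the minimum at the reactant end of the path; C3-C6 is 2.41 Å long (bond order 0.07), C5-O9 is 2.38 Å long (0.03). At 98% of that stretch the path is not yet at its end: the energy there lies 24.7 kcal/mol above the minimum at the product end of the path. The step has a reaction energy of -18.5 kcal/mol in electronic energy between the minima at the two ends of the path at B3LYP-D3(BJ)/def2-SVP in the gas phase.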